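On seeing the two structures, the forecaster thought of a four-centre transfer in which carbon and hydrogen would move in a single event. The forecaster reasoned that a cyclic array this small should be costly for a thermal process. It reasoned that polarity would soften the cost. The methylene end of the amino-substituted alkene was expected to act as the nucleophile toward the imine carbon. The forecaster argued that the aminooxy group would blunt the electrophilic character of that carbon. Once the two carbons leaned toward each other, the amino-bearing carbon was expected to turn iminium-like and to accept the hydrogen as a hydride. The barrier was therefore guessed to lie above that of an ordinary addition, but it was expected to stay under that of a nonpolar four-centre insertion. For the geometry, the forecaster pictured the hydrogen roughly midway between its donor and its acceptor, so that the new bond to hydrogen would be stretched somewhat beyond its normal length. The carbon-carbon bond was expected to form later, and it was expected to be still long at the saddle point. From a hydrogen in mid-transfer and a long carbon-carbon contact, the forecaster concluded that the transition state would be central.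

Now the bookkeeping, so I can follow the labels when I come back to this. The whole step is `C[C:3](N)=[CH2:9].[H]/N=[CH:7]\ON>>[H]/N=[C:7](/ON)[CH2:9][CH:3](C)N`. To fix names: partner A is `[H]/N=[CH:7]\ON`, which bears H7 and C7, and partner B is `[CH2:9]=[C:3](C)N`, which bears C3 and C9. Read off the drawn structures: C9-C7 forms, C3-H7 forms, and C7-H7 breaks. The double bond C3-C9 drops to a single bond. The imine double bond at C7 is drawn on both sides of the arrow. At the saddle point the reacting atoms C3, C9, C7 and H7 form a ring of four atoms.

Geometry comes next, starting with the migrating hydrogen. On its acceptor side the optimised saddle point has a C3-H7 distance of 1.82 Å at the transition state. The forecast of 1.40 Å for C3-H7 was 0.42 Å too short. For reference, the same contact ends as a C3-H7 distance of 1.11 Å at the product end of the path. On the donor side the hydrogen starts from a C7-H7 distance of 1.10 Å at the reactant end of the path and passes through a C7-H7 distance of 1.26 Å at the transition state. Then the carbon-carbon contact, for which the saddle point shows a C9-C7 distance of 1.54 Å. As for that length, the forecast of 2.15 Å for C9-C7 was 0.61 Å too long. The path closes this bond with a C9-C7 distance of 1.51 Å at the product end of the path.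

How far has each bond come? A note on definitions: the bond orders are of Wiberg's kind, in the IAO basis and the charges are IAO charges, at B3LYP-D3(BJ)/def2-SVP. In these terms C9-C7 has made 94% of its change in bond order at the transition state, while C3-H7 has made 21% of its change in bond order. For the breaking bond, C7-H7 has made 30% of its change in bond order. As for the sequence, along the path C9-C7 changes before C3-H7, and along the path C7-H7 and C3-H7 change together. The blind forecast that the carbon-carbon bond would form later does not hold. The motion at the saddle point has a single imaginary frequency of 736i cm-1, and of the stretching of the three forming and breaking bonds in the imaginary mode, C3-H7 makes up 73%. Electron flow between the molecules: partner B has given up 0.44 e of charge at the transition state. Averaging the bonds, on average the three forming and breaking bonds stand at 48% of their change in bond order at the transition state. Position on the path: the blind forecast that the transition state would be central holds: the transition state is central.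

Last, the energy. The convention for my notes: barriers are counted from the separated molecules; unless something else is named they are given in electronic energy, in the gas phase, at ωB97M-V/def2-TZVP//B3LYP-D3(BJ)/def2-SVP. Two other functionals for comparison: the climb appears as a barrier in electronic energy above the separated molecules at B3LYP-D3(BJ)/def2-SVP in the gas phase that comes to 54.3 kcal/mol. A second check is a barrier in electronic energy above the separated molecules at M06-2X/def2-TZVP//B3LYP-D3(BJ)/def2-SVP in the gas phase that comes to 60.1 kcal/mol. The reference value is a barrier in electronic energy above the separated molecules at ωB97M-V/def2-TZVP//B3LYP-D3(BJ)/def2-SVP in the gas phase that comes to 58.9 kcal/mol. The blind forecast of 42.0 kcal/mol for the barrier in electronic energy above the separated molecules at ωB97M-V/def2-TZVP//B3LYP-D3(BJ)/def2-SVP in the gas phase was 16.9 kcal/mol too low.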